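`CS(=O)(=O)[N:8]=[N+:6]=[N-:9].c1cncc([C:3]#[CH:5])c1`

Let us put the step on the board: two bonds have to be made, N8-C3 and N9-C5, in `CS(=O)(=O)[N:8]=[N+:6]=[N-:9].c1cncc([C:3]#[CH:5])c1>>CS(=O)(=O)[n:8]1[n:6][n:9][cH:5][c:3]1-c1cccnc1`. As drawn, no bond breaks outright, and both molecules stay whole as they join.

As drawn, from left to right, this step is a 1,3-dipolar cycloaddition of an azide to an alkyne.

Now we read the structures atom by atom. In the azide, N8 carries the sulfonyl group, N6 stands between N8 and N9, and N9 is the end of the chain. In the alkyne, C3 carries the pyridine ring and C5 is the end carbon with its hydrogen. The sulfonyl-bearing nitrogen therefore ends up bonded to the pyridine-bearing carbon, and N9 to the carbon with the hydrogen. The product holds a five-membered ring of three nitrogens and two carbons.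

The saddle point and the minima on both sides come from an optimisation at B3LYP-D3(BJ)/def2-SVP, and each other level is a single point on those geometries. So we have three questions for the board. How high is the saddle point at the geometry's own level? What does each other level give on these same structures? And how many kilocalories separate each of those from the geometry's own number?

Here the level is B3LYP-D3(BJ)/def2-SVP in the gas phase, energies are told in electronic energy and a barrier is measured from the separated molecules, save where something else is named. We start with the geometry's own level, which gives a barrier of 12.3 kcal/mol at B3LYP-D3(BJ)/def2-SVP in the gas phase, in electronic energy, above the separated molecules. We then swap the basis set in a single point and write down a barrier of 10.9 kcal/mol at B3LYP-D3(BJ)/6-31G(d)//B3LYP-D3(BJ)/def2-SVP in the gas phase, in electronic energy, above the separated molecules. Next we swap the functional in a single point, and the board gets a barrier of 12.4 kcal/mol at PBE0-D3(BJ)/def2-SVP//B3LYP-D3(BJ)/def2-SVP in the gas phase, in electronic energy, above the separated molecules.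

Now the two ends of the step. The geometry's own level gives a reaction energy of -67.0 kcal/mol at B3LYP-D3(BJ)/def2-SVP in the gas phase, in electronic energy, between the separate, relaxed molecules of the two sides. The single point with the other basis set gives a reaction energy of -67.0 kcal/mol at B3LYP-D3(BJ)/6-31G(d)//B3LYP-D3(BJ)/def2-SVP in the gas phase, in electronic energy, between the separate, relaxed molecules of the two sides. The single point with the other functional gives a reaction energy of -75.4 kcal/mol at PBE0-D3(BJ)/def2-SVP//B3LYP-D3(BJ)/def2-SVP in the gas phase, in electronic energy, between the separate, relaxed molecules of the two sides.

We return to the barrier and take the shifts in the same order. Going from B3LYP-D3(BJ)/def2-SVP to B3LYP-D3(BJ)/6-31G(d)//B3LYP-D3(BJ)/def2-SVP, in electronic energy in the gas phase, lowers the barrier, counted from the separated molecules, by 1.4 kcal/mol. Then, for the other functional, going from B3LYP-D3(BJ)/def2-SVP to PBE0-D3(BJ)/def2-SVP//B3LYP-D3(BJ)/def2-SVP, in electronic energy in the gas phase, moves the barrier, counted from the separated molecules, by 0.1 kcal/mol: the two values count as about the same. Outside that comparison, ωB97M-V/def2-TZVP, which benchmarks usually find more accurate, gives this step a barrier of 19.8 kcal/mol on the same geometries. For steps much like this one ωB97M-V/def2-TZVP puts the reaction energy about 4 kcal/mol higher than B3LYP-D3(BJ)/6-31G(d) does, which would make it about -63 kcal/mol for this step.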